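The structures of `CC(C)(C)OC(=O)[C:6](/[CH:3]=[CH:7]\[CH:1]=[CH2:9])=[O:5]>>CC(C)(C)OC(=O)[C:6]1=[CH:3][CH:7]=[CH:1][CH2:9][O:5]1` place the tert-butyl ester group directly on C6, the carbon that carries the ketone oxygen O5, and leave C9, at the other end of the chain, as a terminal methylene group with no substituent.

As drawn, from left to right, this step is a 6 pi electrocyclic ring closure.

The molecule on the left is an open chain in which the ketone carbonyl is joined to a diene, and the inner double bond of that diene, C7-C3, is drawn cis, with C1 and C6 on the same side of it. The molecule on the right is a pyran, a six-membered ring with one oxygen atom and two carbon-carbon double bonds. One bond is new: C9-O5 forms, joining the methylene end of the chain to the carbonyl oxygen. Around the ring the drawn double bonds change places. C6-O5 drops to a single bond, C7-C3 drops to a single bond, and C9-C1 drops to a single bond; C3-C6 rises to a double bond, and C1-C7 rises to a double bond. On the product side C6 is an alkene carbon that bears the ester group, O5 is a ring ether oxygen, and C9 is a saturated ring carbon with two hydrogens.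

For both reaction energies the reactant side's energy is taken off the product side's: a difference between the reactant and the product, each at its lowest located minimum; everything here is at B3LYP-D3(BJ)/def2-SVP in the gas phase, the geometries and harmonic frequencies too; in this class one molecule becomes another; 298.15 K, every species an ideal gas at 1 atm. The correction of this step is +3.2 kcal/mol: its reaction energy is -2.8 kcal/mol in electronic energy and 0.4 kcal/mol in free energy. Zero-point energy and thermal enthalpy give +0.9 kcal/mol of the correction, the entropy term +2.3 kcal/mol. Class aside, over 14,077 computed steps in which one molecule becomes another, none larger than 26 non-hydrogen atoms, 0.0 kcal/mol is the median correction, and from -1.7 kcal/mol to +2.8 kcal/mol lie four in five; where no class is known, nothing is added to the electronic reaction energy; keep a margin of 2.8 kcal/mol. In this class by itself 178 steps are counted: a median correction of +3.2 kcal/mol, with four in five from +2.7 kcal/mol to +3.6 kcal/mol; this step lies inside that range. The reaction energy in free energy of a further step of this class is estimated by its electronic reaction energy plus 3.2 kcal/mol, the margin being 0.5 kcal/mol, as far as that range reaches from the median; the margins told here describe the correction's spread, not the reaction energy's accuracy. On this step the coarser rule adds nothing: -2.8 kcal/mol against 0.4 kcal/mol computed, 3.2 kcal/mol apart, outside the coarser rule's margin of 2.8 kcal/mol. The class's rule on this step: -2.8 kcal/mol plus 3.2 kcal/mol gives 0.4 kcal/mol, which is the computed value to the tenth; here the class's rule comes nearer.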